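The forecaster pictured a cyclic transition state of five atoms for `C[Se@:5](=[O:2])[C@:3]1(c2c(F)c(F)c(F)c(F)c2F)CCC[CH2:1]1>>C[Se:5][OH:2].Fc1c(F)c(F)c([C:3]2=[CH:1]CCC2)c(F)c1F`. The step drawn here, read from left to right, is a selenoxide syn elimination. In the reactant, Se5 carries a methyl group and the oxygen O2 and is bonded to C3. C3 belongs to a ring of five carbons and also bears the pentafluorophenyl ring. Its ring neighbour C1 carries H1. As drawn, H1-O2 forms, H1-C1 breaks and C3-Se5 breaks. C1-C3 rises to a double bond and Se5-O2 drops to a single bond.

The forecaster thought the barrier should depend mainly on two things. One would be how well the ring could bring O2 and H1 into syn alignment. The other would be how easily C3-Se5 could stretch. Several features should lower the barrier relative to a simple acyclic selenoxide. The forecaster judged C3-Se5 to be weak on a tertiary carbon. The forecaster expected the developing trisubstituted alkene to stabilise the transition state. The pentafluorophenyl ring was expected to conjugate with the forming double bond. The forecaster inferred that the ring would hold the selenoxide and H1 close to eclipsed, so that the syn arrangement should be easy to reach. The forecaster concluded that the barrier should be lower than in the acyclic case. It guessed a figure for that barrier.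

Cleavage of a weak tertiary bond should leave C3-Se5 stretched at the transition state. The transfer of H1 was expected to be advanced but incomplete there, and H1-C1 was expected to be stretched as well. The forecaster guessed a length for each of these two bonds. The forecaster concluded that the transition state should sit between early and late, since breaking should be advanced at both sites and the transfer to oxygen should release energy.

What follows is electronic energy at M06-2X/def2-TZVP on geometries from B3LYP-D3(BJ)/def2-SVP in the gas phase, with each barrier counted from the minimum at the reactant end of the path, wherever nothing else is named. The saddle point on this path has a single imaginary frequency of 669i cm-1. Seen over its whole length, the path has a single stage. The climb to the saddle point comes out as a barrier that comes to 19.0 kcal/mol in electronic energy above the minimum at the reactant end of the path at M06-2X/def2-TZVP//B3LYP-D3(BJ)/def2-SVP in the gas phase. The blind forecast of 19.0 kcal/mol for the barrier in electronic energy above the minimum at the reactant end of the path at M06-2X/def2-TZVP//B3LYP-D3(BJ)/def2-SVP in the gas phase was exactly right, which counts as a hit. The step as a whole comes to a reaction energy of -14.2 kcal/mol in electronic energy between the minima at the two ends of the path at M06-2X/def2-TZVP//B3LYP-D3(BJ)/def2-SVP in the gas phase.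

Next come the lengths. For the bond that H1 leaves, the optimised structures give an H1-C1 distance of 1.10 Å at the reactant end of the path and an H1-C1 distance of 1.25 Å at the transition state. The forecast of 1.35 Å for H1-C1 was 0.10 Å too long, which counts as a hit. On the selenium side, the path starts with a C3-Se5 distance of 2.10 Å at the reactant end of the path and arrives at a C3-Se5 distance of 2.65 Å at the transition state. The forecast of 2.50 Å for C3-Se5 was 0.15 Å too short, which counts as a hit. The bond that H1 is making spans an H1-O2 distance of 1.38 Å, and the path ends with an H1-O2 distance of 0.97 Å at the product end of the path. The saddle point also has an angle H1-C1-C3-Se5 of -3° at the transition state.

Bond orders are Wiberg bond orders in the IAO basis and charges are IAO charges, at B3LYP-D3(BJ)/def2-SVP. Among the charges, the calculation sets 1.04 e on Se5 at the reactant end of the path beside 0.68 e on Se5 at the transition state. The oxygen carries -0.85 e on O2 at the reactant end of the path and then -0.71 e on O2 at the transition state. At the saddle point the hydrogen is shared, with H1-C1 with a bond order of 0.57 and H1-O2 with a bond order of 0.32. The bond order of H1-C1 at the transition state, 0.57, is larger than that of C3-Se5, 0.33. The two remaining bonds of the reacting core show C1-C3 with a bond order of 1.24 at the transition state and Se5-O2 with a bond order of 1.11.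

How far has each bond come? H1-O2 stands at 37% of its change in bond order, and H1-C1 stands at 39% of its change in bond order. At the transition state, H1-C1 and H1-O2 are about equally far along, and along the path H1-C1 and H1-O2 change together. For the selenium bond, C3-Se5 stands at 54% of its change in bond order at the transition state. On average the three forming and breaking bonds stand at 43% of their change in bond order, with a synchronicity of 0.87 at the transition state. On where the saddle point stands along the path, the blind forecast that the transition state would be central holds: this is a central transition state.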